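At the saddle point of this step, which atom is each moving hydrogen closest to?

The reaction as drawn, with labels on the reacting atoms, is `C1[C@H](NC(=O)[C@@H](S)Cc2ccccc2)C(=O)N(N(C)C(C1)=O)C[C@](OCC(F)(F)F)([O-:9])[NH+:4]1CCCC1.[O:2]=[c:10]1cccc[nH:6]1>>O=C(N[C@H]1CCC(=O)N(N(C[C@](OCC(F)(F)F)([OH:9])[N:4]2CCCC2)C1=O)C)[C@H](Cc1ccccc1)S.c1cc[n:6][c:10]([OH:2])c1`. What happens here is a proton relay through 2-pyridone which converts a zwitterionic tetrahedral adduct into the neutral one.

Which bonds have to change? Two bonds form, O9-H6 and H4-O2, and two break, N4-H4 and N6-H6. The O2-C10 bond turns into a single bond. Each molecule gives up one hydrogen and takes the other: the substrate gives up H4 from N4 and takes the former H6 on O9, and the pyridone gives up H6 from N6 and takes the former H4 on O2.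

What stands on the reacting atoms? In the substrate, O9 and N4 are both bonded to one tetrahedral carbon, and that carbon also carries a trifluoroethoxy group and a methylene group bonded to a ring nitrogen. O9 bears a formal negative charge and N4 a formal positive charge. In the pyridone, N6 and O2 are both bonded to C10. In the products, O9 and N4 are uncharged, and the ring from the pyridone carries a hydroxyl group made of O2 and the former H4.

How do the bonds to each hydrogen compare at the transition state, and is one hydrogen nearer its new partner than the other? The yardsticks come from the two sides of the step. On the reactant side, the bonds that break show N4-H4 of length 1.05 Å at the path's start and N6-H6 measuring 1.05 Å at the reactant end of the path. On the product side, the bonds that form show O9-H6 measuring 1.00 Å in the path's last minimum and H4-O2 measuring 1.01 Å at the path's end. For H6, the computed saddle point has N6-H6 measuring 1.37 Å at the saddle beside O9-H6 of length 1.14 Å in the transition structure. For H4, it has an N4-H4 length of 1.13 Å at the saddle point beside H4-O2 measuring 1.41 Å in the transition state.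

Do the bond orders give the same picture of the two hydrogens? Here GFN2-xTB yielded the Wiberg bond orders. The two bonds to H6 carry an N6-H6 bond order of 0.35 in the transition state and an O9-H6 bond order of 0.52. The two bonds to H4 carry an N4-H4 bond order of 0.63 and an H4-O2 bond order of 0.25. The carbon-oxygen bond of the pyridone, drawn double in the reactant, has an O2-C10 bond order of 1.36.

How high is the barrier for this double hydrogen exchange? For what comes next, energies are gas-phase free energy (Grimme's treatment of low modes, 1 atm and 298 K), counted from the minimum at the start of the path, if nothing else is said; in that minimum the molecules lie together as a single complex. Energies and structures were computed with the neural network potential OrbMol v2. The computation returns a barrier of 1.9 kcal/mol. A single initial conformer lies behind the barrier.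

And where do the products lie? For the whole step, the computed value is a -1.1 kcal/mol reaction energy, between the minima at either end, where the products remain together as one complex. The potential stands in for ωB97M-V with def2-TZVPD. A fit to DFT on similar steps lowered the energy of the saddle point by three tenths of a kcal/mol.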